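`C[C:8]1(C)[S:5][CH:9]=[CH:7][CH:4]=[C:6]1c1cccc(Cl)c1`

Of the bonds to be made and broken, the drawing names one, S5-C8, and it is a bond to break: `C[C:8]1(C)[S:5][CH:9]=[CH:7][CH:4]=[C:6]1c1cccc(Cl)c1>>C[C:8](C)=[C:6](c1cccc(Cl)c1)/[CH:4]=[CH:7]\[CH:9]=[S:5]`. The step drawn here, read from left to right, is a six-electron ring opening of a 2H-thiopyran, in which the bond from sulfur to the saturated ring carbon breaks, to an open-chain thiocarbonyl compound with a cis middle double bond.

The reactant is a six-membered ring of one sulfur and five carbons. In that ring S5 is singly bonded to C8 and to C9, and the carbon stretch from C9 to C8 holds two double bonds, C7-C9 and C6-C4. C8 carries two methyl groups and is singly bonded to C6. C6 carries a phenyl ring, which has a chlorine in the meta position to the point of attachment. C4, C7 and C9 each carry one hydrogen.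

The product has an open backbone whose atoms run in the order S5, C9, C7, C4, C6, C8, with S5 and C8 at opposite ends. Double and single bonds alternate along this backbone, beginning with a double bond at sulfur. No pair of atoms is newly joined in the product, and S5-C8 is lost. S5-C9 rises to a double bond, which is the thiocarbonyl group, and its carbon C9 bears a hydrogen. C4-C7 rises to a double bond. C8-C6 rises to a double bond, which has the two methyl groups on one carbon and the chlorophenyl group on the other. C6-C4 drops to a single bond, and C7-C9 drops to a single bond.

All energies are electronic energies in the gas phase; by reaction energy is meant the difference between the reactant and the product, each at its lowest located minimum; the geometries come from B3LYP-D3(BJ)/def2-SVP and stay the same at both levels. At B3LYP/def2-SVP this step's reaction energy is 12.7 kcal/mol; at B3LYP-D3(BJ)/def2-SVP it is 15.8 kcal/mol: the reaction energy shifts by +3.1 kcal/mol. Within the class, over 290 counted steps, the shift has a median of +2.7 kcal/mol, eight of ten from +1.4 kcal/mol to +4.0 kcal/mol; this step, one of those counted, lies inside that span. For a further step of this class, the class's rule gives its reaction energy at B3LYP-D3(BJ)/def2-SVP as the one at B3LYP/def2-SVP plus 2.7 kcal/mol, with a margin of 1.3 kcal/mol (how far the span above reaches from its median); such a margin covers the move from one level to the other and says nothing of the error left at the second. Worked on this step, 12.7 kcal/mol plus 2.7 kcal/mol makes 15.4 kcal/mol; the value computed at B3LYP-D3(BJ)/def2-SVP is 15.8 kcal/mol, 0.4 kcal/mol away, inside the margin.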